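The bonds to be made and broken stand in `CCC[CH2:1][CH2:9][N+:2](C)(C)[O-:4]>>CCC[CH:1]=[CH2:9].C[N:2](C)[OH:4]`, and by their atom labels they are H1-O4, which forms, and H1-C1 and C9-N2, which break. As drawn, from left to right, this step is a Cope elimination.

The reactant, `CCC[CH2:1][CH2:9][N+:2](C)(C)[O-:4]`, is an amine oxide, neutral overall, with a formal positive charge on N2 and a formal negative charge on O4. N2 carries four bonds: to O4, to C9 and to two methyl groups. O4 is bonded to N2 alone and bears no hydrogen. C9 is a methylene carbon between N2 and C1. C1 is a methylene carbon too: beside C9 and H1 it bears a second hydrogen and a propyl group. The two bonds that break lie on adjacent carbons, H1-C1 at C1 and C9-N2 at C9. The oxygen that takes up H1 belongs to the same molecule as C1, and no base, acid or second molecule enters the step as drawn: one molecule goes in and two come out. The two methyl groups on N2 and the propyl group on C1 keep their bonds as drawn.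

The products are `[CH2:9]=[CH:1]CCC` and `C[N:2](C)[OH:4]`, neither with a formal charge. In the alkene C1-C9 rises to a double bond, with C1 bearing one hydrogen and the propyl group and C9 bearing two hydrogens. In the hydroxylamine the new bond is H1-O4, and N2 bears O4 and the two methyl groups.

Geometries from B3LYP-D3(BJ)/def2-SVP; on them electronic energies in the gas phase, barriers from the reactant at its lowest located minimum. From B3LYP-D3(BJ)/def2-SVP to B3LYP-D3(BJ)/def2-TZVP this step's barrier goes from 19.7 kcal/mol to 21.9 kcal/mol: by +2.2 kcal/mol. In its class, 58 steps computed alike, the same change comes to +2.9 kcal/mol in the median and to between +1.7 kcal/mol and +3.7 kcal/mol in eight of ten: this step lies inside that span. For a next step of this class computed alike: add the class's median to the barrier at B3LYP-D3(BJ)/def2-SVP and allow for 1.2 kcal/mol: so near the sum came to the barrier at B3LYP-D3(BJ)/def2-TZVP in eight of ten or more of these steps. On this step itself 19.7 kcal/mol with the median added gives 22.6 kcal/mol, 0.7 kcal/mol from the 21.9 kcal/mol at B3LYP-D3(BJ)/def2-TZVP: within that allowance.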